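`COC(=O)[C:9]1=[C:5](OC(C)C)[O:8][C:10](=[O:4])[C:3]1=[O:6]`

Start with the ring, a five-membered one of four carbons and one oxygen. C9 carries a methyl ester group, C5 carries an isopropoxy group, and a double bond joins C9 to C5. Next to C9 stands C3, a ketone carbon with O6 on it. Next to C5 stands the ring oxygen O8, which is bonded in turn to C10, a lactone carbonyl carbon with O4 on it. C10 is bonded to O8, C3 and O4 and to nothing else.

The whole change as drawn is `COC(=O)[C:9]1=[C:5](OC(C)C)[O:8][C:10](=[O:4])[C:3]1=[O:6]>>COC(=O)[C:9]([C:5](OC(C)C)=[O:8])=[C:3]=[O:6].[C-:10]#[O+:4]`.

Read it from left to right. Two ring bonds break, O8-C10 and C10-C3, and these are the two bonds that hold C10 in the ring. C10 leaves with O4 as carbon monoxide, `[C-]#[O+]`. What remains is an open chain, `COC(=O)[C:9](=[C:3]=[O:6])[C:5](=[O:8])OC(C)C`. C3-C9 rises to a double bond, so C3 ends as a ketene carbon with O6 on it. O8 keeps its bond to C5: O8-C5 rises to a double bond, and C9-C5 drops to a single bond. C5 is now the carbonyl carbon of an isopropyl ester, and C9 holds that ester group, the methyl ester group and the ketene carbon C3. The ring has opened and lost one carbon and one oxygen, and one saddle point links the ring to the two products. For a synthetic chemist, the question is what it costs to open this ring and lose carbon monoxide.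

No structure was relaxed in a solvent: each number there rests on single points at the gas-phase geometries and is set against the gas phase; energies are electronic, at B3LYP-D3(BJ)/def2-SVP, the barrier counted from the minimum at the reactant end of the path; 0.5 kcal/mol or less counts as about the same. The calculation gives this ring opening a barrier of 20.7 kcal/mol in the gas phase. With the conductor-like model, acetonitrile raises the barrier by 4.9 kcal/mol; toluene raises it by 2.7 kcal/mol. With SMD, acetonitrile raises the barrier by 5.8 kcal/mol; toluene raises it by 3.4 kcal/mol. The two continuum models part most for acetonitrile: SMD gives a barrier 0.9 kcal/mol higher than the conductor-like model. Charges are IAO charges.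

The labelled atoms as drawn are the five ring atoms C9, C5, O8, C10 and C3 and the two carbonyl oxygens O4 and O6; at them O8-C10 and C10-C3 break, C3-C9 and O8-C5 rise to double bonds, C9-C5 drops to a single bond, and C10-O4 and C3-O6 gain bond order in the calculation.

The labelled atoms bear about as much charge, whatever its sign, at the transition state as at the reactant end of the path. In every 100 steps computed alike whose labelled atoms bear about as much charge, signs aside, at the transition state, acetonitrile in the conductor-like model lowers the barrier in 48, raises it in 17 and leaves it about the same in 35: this step belongs to the 17 with the higher barrier; in SMD acetonitrile raises this step's barrier.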